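What exactly is "the barrier" of `c1csc([C:4]#[N+:7][O-:6])c1.C[C:8](C)=[CH2:5]>>C[C:8]1(C)[O:6][N:7]=[C:4](c2cccs2)[CH2:5]1`, when several different numbers can be quoted for it?

Let us take it slowly, beginning with the bonds. Two bonds have to be made, C4-C5 and O6-C8, and none is marked to break outright. C5-C8 drops to a single bond, and C4-N7 goes from triple to double as drawn. C4 carries the thiophene ring and is joined to N7, which is joined to O6. C5 is the methylene end of the alkene, and C8 carries the two methyl groups. In the product, the new bonds close a five-membered ring of C4, N7, O6, C8 and C5.

As drawn, from left to right, this step is a 1,3-dipolar cycloaddition of a nitrile oxide to an alkene.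

How high is the saddle point on the way to that ring? And how does its height depend on the kind of energy, the level and the medium?

We need a starting convention. The setting, unless another is named: electronic energy, ωB97M-V/def2-TZVP//B3LYP-D3(BJ)/def2-SVP, the gas phase, with a barrier measured from the separated molecules.

On that footing, the calculation gives a 12.8 kcal/mol barrier at ωB97M-V/def2-TZVP//B3LYP-D3(BJ)/def2-SVP in the gas phase, in electronic energy, above the separated molecules. Now go through the kinds of energy, one at a time. With the zero-point term included, the same saddle point stands at a 13.4 kcal/mol barrier at ωB97M-V/def2-TZVP//B3LYP-D3(BJ)/def2-SVP in the gas phase, in electronic energy with zero-point energy, above the separated molecules. The enthalpy version is a 13.2 kcal/mol barrier at ωB97M-V/def2-TZVP//B3LYP-D3(BJ)/def2-SVP in the gas phase, in enthalpy, above the separated molecules. Free energy comes next, as a 24.9 kcal/mol barrier at ωB97M-V/def2-TZVP//B3LYP-D3(BJ)/def2-SVP in the gas phase, in free energy (harmonic, 1 atm), above the separated molecules. With the low modes treated after Grimme, the figure is a 25.8 kcal/mol barrier at ωB97M-V/def2-TZVP//B3LYP-D3(BJ)/def2-SVP in the gas phase, in free energy (low modes after Grimme, 1 atm), above the separated molecules.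

The standard state of a dissolved species is the reference concentration at which its free energy is counted. On that concentration scale, the harmonic treatment yields a 23.0 kcal/mol barrier at ωB97M-V/def2-TZVP//B3LYP-D3(BJ)/def2-SVP in the gas phase, in free energy (harmonic, 1 M), above the separated molecules. The Grimme treatment yields a 23.9 kcal/mol barrier at ωB97M-V/def2-TZVP//B3LYP-D3(BJ)/def2-SVP in the gas phase, in free energy (low modes after Grimme, 1 M), above the separated molecules.

Now keep the geometries and change the level. On the geometries optimised at B3LYP-D3(BJ)/def2-SVP, the saddle point's and those of the minima on both sides, the barrier in electronic energy above the separated molecules in the gas phase comes to 8.4 kcal/mol at B3LYP-D3(BJ)/def2-SVP, 10.8 kcal/mol at B3LYP-D3(BJ)/def2-TZVP, 10.9 kcal/mol at PBE0-D3(BJ)/def2-TZVP, 14.9 kcal/mol at ωB97X-D/def2-TZVP and 12.8 kcal/mol at ωB97M-V/def2-TZVP. Each can be set against the geometry's own level. From B3LYP-D3(BJ)/def2-SVP to B3LYP-D3(BJ)/def2-TZVP//B3LYP-D3(BJ)/def2-SVP the barrier, counted from the separated molecules, rises by 2.4 kcal/mol; both barriers are in electronic energy in the gas phase. Likewise, from B3LYP-D3(BJ)/def2-SVP to PBE0-D3(BJ)/def2-TZVP//B3LYP-D3(BJ)/def2-SVP the barrier, counted from the separated molecules, rises by 2.5 kcal/mol; both barriers are in electronic energy in the gas phase. In the same comparison, from B3LYP-D3(BJ)/def2-SVP to ωB97X-D/def2-TZVP//B3LYP-D3(BJ)/def2-SVP the barrier, counted from the separated molecules, rises by 6.5 kcal/mol; both barriers are in electronic energy in the gas phase.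

The medium comes last. With the polar nitrile solvent, going from the gas phase to a conductor-like polarizable continuum model of acetonitrile at B3LYP-D3(BJ)/def2-SVP, in electronic energy, raises the barrier, counted from the separated molecules, by 1.2 kcal/mol. The second continuum treatment of that solvent says that going from the gas phase to the SMD (solvation model based on density) continuum model of acetonitrile at B3LYP-D3(BJ)/def2-SVP, in electronic energy, raises the barrier, counted from the separated molecules, by 1.1 kcal/mol. For the aromatic solvent, going from the gas phase to a conductor-like polarizable continuum model of toluene at B3LYP-D3(BJ)/def2-SVP, in electronic energy, moves the barrier, counted from the separated molecules, by 0.7 kcal/mol: the two values count as about the same. Its second continuum treatment says that going from the gas phase to the SMD (solvation model based on density) continuum model of toluene at B3LYP-D3(BJ)/def2-SVP, in electronic energy, raises the barrier, counted from the separated molecules, by 1.3 kcal/mol.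

Where does the step lead? The path shows a -39.5 kcal/mol reaction energy at B3LYP-D3(BJ)/def2-SVP in the gas phase, in electronic energy, between the minima at the two ends of the path. The step ends with a -49.1 kcal/mol reaction energy at ωB97M-V/def2-TZVP//B3LYP-D3(BJ)/def2-SVP in the gas phase, in electronic energy, between the minima at the two ends of the path.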